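`Br/[CH:4]=[CH:2]/[CH:9]=[CH2:3].Fc1cccc(C[CH:5]=[O:8])c1`

On the left of the board we have bromine on C4, one end of a diene, and only hydrogens on C3, the methylene at the other end. C2 and C9 stand between them. The second molecule is an aldehyde: C5 is its carbonyl carbon, O8 is its oxygen, and C5 carries a methylene that links it to a fluorinated benzene ring. We write the whole step out: `Br/[CH:4]=[CH:2]/[CH:9]=[CH2:3].Fc1cccc(C[CH:5]=[O:8])c1>>Fc1cccc(C[C@H:5]2[CH2:3][CH:9]=[CH:2][C@H:4](Br)[O:8]2)c1`. The step drawn here, read from left to right, is a hetero-Diels-Alder reaction of a diene with a heterodienophile. The product holds a six-membered ring with one oxygen in it. C3-C5 and C4-O8 are new bonds, C9-C2 rises to a double bond, and C3-C9, C2-C4 and C5-O8 each drop to a single bond.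

From the structures one would expect a sluggish step. The forecaster reasoned that a carbonyl group without acid or metal should be a poor partner for a neutral diene. It reasoned that the oxygen lone pairs would repel the diene terminus as the new bond begins to form. The forecaster judged that the step should be clearly downhill. It reasoned that the strong carbon-oxygen pi bond given up should leave less to gain than in an all-carbon case.

How high is the climb? We settle the convention here: unless something else is named, barriers are counted from the separated molecules and given in electronic energy, in the gas phase, at ωB97M-V/def2-TZVP//B3LYP-D3(BJ)/def2-SVP. The calculation gives a 23.5 kcal/mol barrier in electronic energy above the separated molecules at ωB97M-V/def2-TZVP//B3LYP-D3(BJ)/def2-SVP in the gas phase. The blind forecast of 27.0 kcal/mol for the barrier in electronic energy above the separated molecules at ωB97M-V/def2-TZVP//B3LYP-D3(BJ)/def2-SVP in the gas phase was 3.5 kcal/mol too high.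

We keep the same saddle point and change the kind of energy. Zero-point energy comes in, and we write a 25.7 kcal/mol barrier in electronic energy with zero-point energy above the separated molecules at ωB97M-V/def2-TZVP//B3LYP-D3(BJ)/def2-SVP in the gas phase. Enthalpy is the next kind on the board, with a 24.6 kcal/mol barrier in enthalpy above the separated molecules at ωB97M-V/def2-TZVP//B3LYP-D3(BJ)/def2-SVP in the gas phase. Free energy brings a 40.2 kcal/mol barrier in free energy (harmonic, 1 atm) above the separated molecules at ωB97M-V/def2-TZVP//B3LYP-D3(BJ)/def2-SVP in the gas phase. Grimme's treatment of low modes gives each vibration an entropy between that of a harmonic oscillator and that of a free rotor, the softer vibrations lying nearer the rotor, while zero-point energy and enthalpy stay harmonic. With that treatment we have a 40.8 kcal/mol barrier in free energy (low modes after Grimme, 1 atm) above the separated molecules at ωB97M-V/def2-TZVP//B3LYP-D3(BJ)/def2-SVP in the gas phase. Turning to the standard state, the harmonic count stands at a 38.3 kcal/mol barrier in free energy (harmonic, 1 M) above the separated molecules at ωB97M-V/def2-TZVP//B3LYP-D3(BJ)/def2-SVP in the gas phase. Grimme's low modes at that standard state give a 38.9 kcal/mol barrier in free energy (low modes after Grimme, 1 M) above the separated molecules at ωB97M-V/def2-TZVP//B3LYP-D3(BJ)/def2-SVP in the gas phase.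

So far every count starts from the separated molecules. The two partners also form a complex, and that gives us a second zero. We move the count there and write a 26.1 kcal/mol barrier in electronic energy above the complex of the two partners at ωB97M-V/def2-TZVP//B3LYP-D3(BJ)/def2-SVP in the gas phase. In free energy with Grimme's low modes, the same zero carries a 30.2 kcal/mol barrier in free energy (low modes after Grimme, 1 M) above the complex of the two partners at ωB97M-V/def2-TZVP//B3LYP-D3(BJ)/def2-SVP in the gas phase.

What remains is where the step leads. As for the energy of the whole step, the blind forecast of -19.0 kcal/mol for the reaction energy in electronic energy between the separate, relaxed molecules of the two sides at ωB97M-V/def2-TZVP//B3LYP-D3(BJ)/def2-SVP in the gas phase was 15.4 kcal/mol too high. The step shows a reaction energy of -34.4 kcal/mol in electronic energy between the separate, relaxed molecules of the two sides at ωB97M-V/def2-TZVP//B3LYP-D3(BJ)/def2-SVP in the gas phase. The path shows a reaction energy of -31.7 kcal/mol in electronic energy between the minima at the two ends of the path at ωB97M-V/def2-TZVP//B3LYP-D3(BJ)/def2-SVP in the gas phase. We also find a reaction energy of -30.7 kcal/mol in electronic energy between the minima at the two ends of the path at B3LYP-D3(BJ)/def2-SVP in the gas phase.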